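`COC(=O)[C:6](S(C)(=O)=O)=[N+:9]=[N-:3].C[C:4]#[CH:1]`

On the diazo carbon C6 sit a methyl ester group and a methylsulfonyl group, while N9 and N3 extend the chain beyond it. In the alkyne, C4 bears a methyl group and its neighbour C1 bears one hydrogen. The step as drawn is `COC(=O)[C:6](S(C)(=O)=O)=[N+:9]=[N-:3].C[C:4]#[CH:1]>>COC(=O)[C@@:6]1(S(C)(=O)=O)[N:9]=[N:3][C:4](C)=[CH:1]1`. As drawn, from left to right, this step is a 1,3-dipolar cycloaddition of a diazo compound to an alkyne. Two bonds must form, C6-C1 and N3-C4. C6-N9 drops to a single bond, and C1-C4, drawn as a triple bond in the alkyne, is drawn as a double bond in the product. The product holds a five-membered ring of C6, N9, N3, C4 and C1, and C6 keeps both of its groups.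

The saddle point and the minima on both sides were optimised at B3LYP-D3(BJ)/def2-SVP, and at the saddle point the reacting atoms form a ring of five atoms. Two questions stay open. How high is the barrier on these geometries, and how far does that number differ from one level to another? What reaction energy comes with each level?

For what comes next, unless the sentence names something else, read every energy as electronic energy at B3LYP-D3(BJ)/def2-SVP in the gas phase and every barrier as measured from the separated molecules. At the geometry's own level, the calculation finds a barrier that comes to 16.1 kcal/mol in electronic energy above the separated molecules at B3LYP-D3(BJ)/def2-SVP in the gas phase. The step there has a -50.7 kcal/mol reaction energy in electronic energy between the separate, relaxed molecules of the two sides at B3LYP-D3(BJ)/def2-SVP in the gas phase.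

The next level differs from the geometry's own in the basis set alone. A single point there yields a barrier that comes to 20.1 kcal/mol in electronic energy above the separated molecules at B3LYP-D3(BJ)/def2-TZVP//B3LYP-D3(BJ)/def2-SVP in the gas phase. For the whole step it yields a -41.6 kcal/mol reaction energy in electronic energy between the separate, relaxed molecules of the two sides at B3LYP-D3(BJ)/def2-TZVP//B3LYP-D3(BJ)/def2-SVP in the gas phase. From B3LYP-D3(BJ)/def2-SVP to B3LYP-D3(BJ)/def2-TZVP//B3LYP-D3(BJ)/def2-SVP the barrier, counted from the separated molecules, rises by 4.0 kcal/mol; both barriers are in electronic energy in the gas phase.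

Another level keeps the basis set of the geometry's own level and changes the functional. Its single point comes out with a barrier that comes to 16.0 kcal/mol in electronic energy above the separated molecules at PBE0-D3(BJ)/def2-SVP//B3LYP-D3(BJ)/def2-SVP in the gas phase. Its figure for the whole step is a -58.3 kcal/mol reaction energy in electronic energy between the separate, relaxed molecules of the two sides at PBE0-D3(BJ)/def2-SVP//B3LYP-D3(BJ)/def2-SVP in the gas phase. From B3LYP-D3(BJ)/def2-SVP to PBE0-D3(BJ)/def2-SVP//B3LYP-D3(BJ)/def2-SVP the barrier, counted from the separated molecules, moves by 0.1 kcal/mol: the two values count as about the same; both barriers are in electronic energy in the gas phase.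

The remaining level differs in both functional and basis set. On the same structures, the computed value is a barrier that comes to 19.6 kcal/mol in electronic energy above the separated molecules at M06-2X/6-31G(d)//B3LYP-D3(BJ)/def2-SVP in the gas phase. Beside it stands a -52.3 kcal/mol reaction energy in electronic energy between the separate, relaxed molecules of the two sides at M06-2X/6-31G(d)//B3LYP-D3(BJ)/def2-SVP in the gas phase. From B3LYP-D3(BJ)/def2-SVP to M06-2X/6-31G(d)//B3LYP-D3(BJ)/def2-SVP the barrier, counted from the separated molecules, rises by 3.5 kcal/mol; both barriers are in electronic energy in the gas phase.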